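A: In `CC(=O)OC[c:1]1[n:6][n:9](C2CC2)[c:4](=O)[o:7]1`, C1 bears an acetoxymethyl group, N9 bears a cyclopropyl group and C4 bears a carbonyl oxygen. O7 joins C1 to C4. The ring of that molecule has five atoms.

B: What does the step do to them?

A: Drawn in full, it is `CC(=O)OC[c:1]1[n:6][n:9](C2CC2)[c:4](=O)[o:7]1>>CC(=O)OC[C:1]#[N+:6][N-:9]C1CC1.O=[C:4]=[O:7]`. The bonds C1-O7 and N9-C4 break.

A: The step drawn here, read from left to right, is a loss of carbon dioxide from a 1,3,4-oxadiazol-2(3H)-one to a nitrile imine.

B: What would one expect from the structures alone?

A: The forecaster reasoned that both bonds would be partly double in nature. It reasoned that the lone pair on N9 would conjugate with the carbonyl on C4. The open dipole was expected to be high in energy and to gain little from its substituents. The forecaster judged the acetoxymethyl group a spectator. The cyclopropyl group was thought to help the charge on N9 only slightly.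

B: And the energy of the whole step?

A: The forecaster reasoned that carbon dioxide would repay part of the cost of the two broken ring bonds. It expected the reactive dipole to be a poor replacement for the stabilised ring, so the step should end above the reactant.

B: How high is the climb, then?

A: Here the level is ωB97M-V/def2-TZVP//B3LYP-D3(BJ)/def2-SVP in the gas phase, energies are told in electronic energy and a barrier is measured from the reactant at its lowest located minimum, save where something else is named. The calculation gives a 60.4 kcal/mol barrier at ωB97M-V/def2-TZVP//B3LYP-D3(BJ)/def2-SVP in the gas phase, in electronic energy, above the reactant at its lowest located minimum.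

A: The blind forecast of 40.0 kcal/mol for the barrier in electronic energy above the reactant at its lowest located minimum at ωB97M-V/def2-TZVP//B3LYP-D3(BJ)/def2-SVP in the gas phase proved 20.4 kcal/mol too low.

B: Is there a second starting point?

A: Yes, and it yields a 60.6 kcal/mol barrier at ωB97M-V/def2-TZVP//B3LYP-D3(BJ)/def2-SVP in the gas phase, in electronic energy, above the minimum at the reactant end of the path.

B: Do other levels move the number?

A: Level after level on the same structures (the saddle point and the minima on both sides, from B3LYP-D3(BJ)/def2-SVP), the barrier in electronic energy above the reactant at its lowest located minimum in the gas phase reads 54.4 kcal/mol at B3LYP-D3(BJ)/def2-SVP, 54.7 kcal/mol at B3LYP-D3(BJ)/6-31G(d), 59.6 kcal/mol at M06-2X/6-311+G(d,p), 58.4 kcal/mol at ωB97X-D/6-311+G(d,p) and 60.4 kcal/mol at ωB97M-V/def2-TZVP.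

B: Set against the level of the geometries, what does the small basis do?

A: With B3LYP-D3(BJ)/def2-SVP as the reference, B3LYP-D3(BJ)/6-31G(d)//B3LYP-D3(BJ)/def2-SVP moves the barrier, counted from the reactant at its lowest located minimum, by no more than 0.3 kcal/mol, in electronic energy in the gas phase: the two values count as about the same.

B: And M06-2X/6-311+G(d,p)?

A: With B3LYP-D3(BJ)/def2-SVP as the reference, M06-2X/6-311+G(d,p)//B3LYP-D3(BJ)/def2-SVP gives a barrier, counted from the reactant at its lowest located minimum, that is 5.2 kcal/mol higher, in electronic energy in the gas phase.

B: And ωB97X-D/6-311+G(d,p)?

A: With B3LYP-D3(BJ)/def2-SVP as the reference, ωB97X-D/6-311+G(d,p)//B3LYP-D3(BJ)/def2-SVP gives a barrier, counted from the reactant at its lowest located minimum, that is 4.0 kcal/mol higher, in electronic energy in the gas phase.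

B: What does a continuum medium do?

A: The barrier, counted from the reactant at its lowest located minimum, falls by 1.4 kcal/mol on the way from the gas phase into a conductor-like polarizable continuum model of toluene, at B3LYP-D3(BJ)/def2-SVP, in electronic energy.

B: The second model of that solvent?

A: The barrier, counted from the reactant at its lowest located minimum, falls by 1.3 kcal/mol on the way from the gas phase into the SMD (solvation model based on density) continuum model of toluene, at B3LYP-D3(BJ)/def2-SVP, in electronic energy.

B: The next solvent?

A: The barrier, counted from the reactant at its lowest located minimum, falls by 2.6 kcal/mol on the way from the gas phase into a conductor-like polarizable continuum model of acetonitrile, at B3LYP-D3(BJ)/def2-SVP, in electronic energy.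

B: And its second model?

A: The barrier, counted from the reactant at its lowest located minimum, falls by 2.3 kcal/mol on the way from the gas phase into the SMD (solvation model based on density) continuum model of acetonitrile, at B3LYP-D3(BJ)/def2-SVP, in electronic energy.

B: Where does the step lead?

A: The path closes with a 43.1 kcal/mol reaction energy at ωB97M-V/def2-TZVP//B3LYP-D3(BJ)/def2-SVP in the gas phase, in electronic energy, between the minima at the two ends of the path. Next comes a 47.2 kcal/mol reaction energy at ωB97M-V/def2-TZVP//B3LYP-D3(BJ)/def2-SVP in the gas phase, in electronic energy, between the separate, relaxed molecules of the two sides. There is also a 35.7 kcal/mol reaction energy at B3LYP-D3(BJ)/def2-SVP in the gas phase, in electronic energy, between the minima at the two ends of the path.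

A: The blind forecast of 16.0 kcal/mol for the reaction energy in electronic energy between the separate, relaxed molecules of the two sides at ωB97M-V/def2-TZVP//B3LYP-D3(BJ)/def2-SVP in the gas phase proved 31.2 kcal/mol too low.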